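How much of the new ring bond is actually in place at the transition state of this step?

The step as drawn: `C[C:4](/[CH:9]=[C:3](/c1ccc(C#N)cc1)[CH:7]=[CH2:6])=[C:5]=O>>C[C:4]1=[CH:9][C:3](c2ccc(C#N)cc2)=[CH:7][CH2:6][C:5]1=O`.

As drawn, from left to right, this step is a six-electron ring closure of a dienylketene to a cyclohexa-2,4-dienone.

I read this as I read any scheme on the bench: what is attached to what, and what has to move. The open chain starts at the ketene carbon C5, which is double-bonded to oxygen and to C4. C4 carries a methyl group and is bonded to C9. C3 carries the aryl ring with its cyano group and is bonded to both C9 and C7. The chain stops at C6, a methylene end. Neither the methyl group nor the aryl ring sits on C5 or C6.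

One bond forms: C5-C6. The drawn product holds a six-membered carbon ring bearing a ketone. The drawing also moves the double bonds. C4-C9 rises to a double bond, C3-C7 rises to a double bond, C5-C4 drops to a single bond, C9-C3 drops to a single bond, and C7-C6 drops to a single bond.

That leaves plain questions. How do the two ends of the new bond compare in charge? How long is that bond at the transition state, how far has it come, and what has happened meanwhile along the chain?

Charges are IAO charges and bond orders are Wiberg bond orders in the IAO basis, at B3LYP-D3(BJ)/def2-SVP. The ketene carbon holds a charge of 0.44 e on C5 at the reactant end of the path, and the methylene end holds a charge of -0.28 e on C6. The same two atoms then show a charge of 0.39 e on C5 at the transition state and a charge of -0.32 e on C6.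

Now the new bond itself. The optimised transition state has C5-C6 at 2.23 Å, set against C5-C6 at 1.52 Å at the product end of the path. Counted by bond order, the structure has C5-C6 with a bond order of 0.26 at the transition state. C5-C6 has made 25% of its change in bond order. This is an early transition state.

What of the bonds that must gain double-bond character? The structure shows C4-C9 with a bond order of 1.29 at the transition state and C3-C7 with a bond order of 1.20. And the bonds on their way to single bonds? Here it shows C5-C4 with a bond order of 1.42, C9-C3 with a bond order of 1.49 and C7-C6 with a bond order of 1.64. The path has a single stage.

That leaves the energy: how high is the climb, and where does the step end? The level is ωB97M-V/def2-TZVP//B3LYP-D3(BJ)/def2-SVP in the gas phase and the energies are given in free energy (harmonic, 1 M), unless something else is named; a barrier is counted from the minimum at the reactant end of the path. The calculation gives a barrier of 10.9 kcal/mol in free energy (harmonic, 1 M) above the minimum at the reactant end of the path at ωB97M-V/def2-TZVP//B3LYP-D3(BJ)/def2-SVP in the gas phase. As computed, the step ends with a reaction energy of -30.2 kcal/mol in free energy (harmonic, 1 M) between the minima at the two ends of the path at ωB97M-V/def2-TZVP//B3LYP-D3(BJ)/def2-SVP in the gas phase.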